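`O=C(C(F)(F)F)[C:4](=[CH2:1])[CH2:3][N:9]=[N+:2]=[N-:5]`

Two bonds carry this case, N5-C1 and N9-C3, and the step in which they change is drawn as `O=C(C(F)(F)F)[C:4](=[CH2:1])[CH2:3][N:9]=[N+:2]=[N-:5]>>O=C(C(F)(F)F)[C:4]([CH2:1][N:5]=[N+:2]=[N-:9])=[CH2:3]`. As drawn, from left to right, this step is a [3,3]-sigmatropic shift of an allylic azide (Winstein rearrangement). The molecules on the two sides of this step are the same, though atoms have changed places: the step is degenerate.

Read from the left side, N5 is the terminal nitrogen of the azide group, N2 is its central nitrogen, and N9 is the nitrogen attached to the methylene carbon C3. C3 is joined to C4, and C4 holds a double bond to the methylene end C1 as well as a single bond to the carbonyl carbon of the trifluoroacetyl group. The atoms run in an unbroken chain, N5, N2, N9, C3, C4, C1, and the two ends of that chain are the atoms that have to meet. N5-C1 forms and N9-C3 breaks. In the drawing, C3-C4 rises to a double bond and C4-C1 drops to a single bond. On the right side, C1 bears the azide group through N5. The azide group has the same pattern of formal charges on both sides: positive on N2, negative on the terminal nitrogen, which is N5 on the left and N9 on the right. The trifluoroacetyl group stays on C4 throughout.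

The drawing leaves open the height of the path and the place of its summit. Throughout this discussion, energies are given in electronic energy at B3LYP-D3(BJ)/def2-SVP in the gas phase and a barrier is counted from the minimum at the reactant end of the path, unless something else is named. Here, bond orders are Wiberg bond orders in the IAO basis.

The two bonds to watch on the climb are N5-C1 and N9-C3. In the calculation, at 24% of the stretch of the path in which the bonds change, the electronic energy at B3LYP-D3(BJ)/def2-SVP in the gas phase is 17.6 kcal/mol above the minimum at the reactant end of the path, with N5-C1 at 2.28 Å (bond order 0.15), N9-C3 at 1.69 Å (0.75).

Where does the transition state lie along this stretch? The transition state is reached at 50% of the stretch of the path in which the bonds change.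

How high does it stand? The calculation gives a barrier of 25.8 kcal/mol in electronic energy above the minimum at the reactant end of the path at B3LYP-D3(BJ)/def2-SVP in the gas phase. Beside it stands a barrier of 27.1 kcal/mol in electronic energy above the minimum at the reactant end of the path at ωB97M-V/def2-TZVP//B3LYP-D3(BJ)/def2-SVP in the gas phase.

How far have the forming and breaking bonds come at that summit? Early or late is judged here by the bond orders: on average the two forming and breaking bonds have come 51% of their way at the transition state (early under 40%, late over 60%), which makes it central; the place on the way, in per cent of the stretch, is a second measure. Along the path the bonds change in one stage.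

Beyond the transition state, the bonds to look at remain N5-C1 and N9-C3. On this side of the summit, at 97% of the stretch of the path in which the bonds change, the electronic energy at B3LYP-D3(BJ)/def2-SVP in the gas phase is 9.9 kcal/mol above the minimum at the reactant end of the path, with N5-C1 at 1.53 Å (bond order 0.89), N9-C3 at 2.60 Å (0.05).

At 97% of that stretch the path is not yet at its end: the energy there lies 8.5 kcal/mol above the minimum at the product end of the path. Between the two ends, the calculation gives a reaction energy of 1.4 kcal/mol in electronic energy between the minima at the two ends of the path at B3LYP-D3(BJ)/def2-SVP in the gas phase.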